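Notes to self on one cycloaddition, starting from what sits where. The diene is `C=CC(=C)C`, with labels `C[C:7]([CH:3]=[CH2:1])=[CH2:5]`. C7 carries the methyl group; C3 carries only hydrogen; C1 and C5 are the two methylene ends. The other molecule is `N#C/C=C/Cl`, with labels `N#C/[CH:6]=[CH:2]/Cl`. Here C2 bears the chlorine and C6 bears the cyano group, and the two groups lie on opposite sides of the double bond as drawn.

Reading the product `C[C:7]1=[CH:3][CH2:1][C@H:2](Cl)[C@@H:6](C#N)[CH2:5]1`: C1-C2 forms and C5-C6 forms. C1-C3 drops to a single bond, C7-C5 drops to a single bond, C2-C6 drops to a single bond. C3-C7 rises to a double bond. So the chlorine-bearing carbon ends up joined to the methylene end next to C3, and the cyano-bearing carbon to the methylene end next to the methyl-bearing C7. The product is a six-membered carbocycle with one double bond.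

At the saddle point the reacting atoms form a ring of six atoms, and the approach is exo.

What I want to keep from this: how high is the barrier, and by how much does the number differ when the energy is taken at another level on the same set of structures? Conventions before any energy: the level is B3LYP-D3(BJ)/def2-SVP in the gas phase and the energies are given in electronic energy, unless something else is named; a barrier is counted from the separated molecules. All stationary points were optimised at that level, and the remaining levels are single points on them.

Shifts, starting with the level that keeps the name closest to the geometry's own: going from B3LYP-D3(BJ)/def2-SVP to B3LYP/6-31G(d)//B3LYP-D3(BJ)/def2-SVP, in electronic energy in the gas phase, raises the barrier, counted from the separated molecules, by 9.3 kcal/mol. Staying with that basis set, going from B3LYP-D3(BJ)/def2-SVP to M06-2X/6-31G(d)//B3LYP-D3(BJ)/def2-SVP, in electronic energy in the gas phase, raises the barrier, counted from the separated molecules, by 2.4 kcal/mol. Back on the geometry's own basis set, going from B3LYP-D3(BJ)/def2-SVP to PBE0-D3(BJ)/def2-SVP//B3LYP-D3(BJ)/def2-SVP, in electronic energy in the gas phase, lowers the barrier, counted from the separated molecules, by 1.9 kcal/mol. For the remaining level, going from B3LYP-D3(BJ)/def2-SVP to ωB97X-D/def2-SVP//B3LYP-D3(BJ)/def2-SVP, in electronic energy in the gas phase, raises the barrier, counted from the separated molecules, by 4.3 kcal/mol.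

Now the barriers themselves. For reference, the optimisation level has a barrier of 14.1 kcal/mol in electronic energy above the separated molecules at B3LYP-D3(BJ)/def2-SVP in the gas phase. The single point next in my order yields a barrier of 23.4 kcal/mol in electronic energy above the separated molecules at B3LYP/6-31G(d)//B3LYP-D3(BJ)/def2-SVP in the gas phase. After it comes a barrier of 16.6 kcal/mol in electronic energy above the separated molecules at M06-2X/6-31G(d)//B3LYP-D3(BJ)/def2-SVP in the gas phase. The fourth entry is a barrier of 12.3 kcal/mol in electronic energy above the separated molecules at PBE0-D3(BJ)/def2-SVP//B3LYP-D3(BJ)/def2-SVP in the gas phase. The list closes with a barrier of 18.5 kcal/mol in electronic energy above the separated molecules at ωB97X-D/def2-SVP//B3LYP-D3(BJ)/def2-SVP in the gas phase.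

How does the other side of the step come out, product against the two starting molecules? The optimisation level has a -48.7 kcal/mol reaction energy in electronic energy between the separate, relaxed molecules of the two sides at B3LYP-D3(BJ)/def2-SVP in the gas phase. In the same order as above, the single points yield a -40.2 kcal/mol reaction energy in electronic energy between the separate, relaxed molecules of the two sides at B3LYP/6-31G(d)//B3LYP-D3(BJ)/def2-SVP in the gas phase. Then there is a -54.5 kcal/mol reaction energy in electronic energy between the separate, relaxed molecules of the two sides at M06-2X/6-31G(d)//B3LYP-D3(BJ)/def2-SVP in the gas phase. Next I note a -58.8 kcal/mol reaction energy in electronic energy between the separate, relaxed molecules of the two sides at PBE0-D3(BJ)/def2-SVP//B3LYP-D3(BJ)/def2-SVP in the gas phase. The final entry is a -56.0 kcal/mol reaction energy in electronic energy between the separate, relaxed molecules of the two sides at ωB97X-D/def2-SVP//B3LYP-D3(BJ)/def2-SVP in the gas phase.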